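In `N[C:2](C[NH:9][C:4](=O)O)=[O:5]` the carbon C2 belongs to a primary amide: it bears an amino group, the double-bonded oxygen O5 and a methylene group. That methylene group leads on to the nitrogen N9, which carries one hydrogen and is bonded to C4, the carbon of a carbamic acid group with its own carbonyl oxygen and hydroxyl group. The product `N[C@@:2]1([O:5][C:4](=O)O)C[NH:9]1` has the same atoms joined differently. N9-C2 forms, and with the methylene carbon between these two atoms a three-membered ring closes. C4-O5 forms, while N9-C4 breaks, so the carboxyl unit leaves the nitrogen and ends on the former amide oxygen. C2-O5 drops to a single bond, and C2 becomes a carbon with four single bonds: to the amino group, to O5, to the methylene carbon and to N9. At the saddle point the reacting atoms C2, O5, C4 and N9 form a ring of four atoms.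

The saddle point and the minima on both sides of it were optimised at B3LYP-D3(BJ)/def2-SVP; every other level enters as a single point on those geometries. How high is the barrier of this exchange? How much does the number move when the dispersion term is left out, and how much when the level is changed to M06-2X/def2-TZVP? As a convention for what comes next, energies are given in electronic energy at B3LYP-D3(BJ)/def2-SVP in the gas phase, unless something else is named, and a barrier is counted from the minimum at the reactant end of the path.

For the climb from the reactant minimum the calculation gives a barrier of 81.8 kcal/mol in electronic energy above the minimum at the reactant end of the path at B3LYP-D3(BJ)/def2-SVP in the gas phase. The variant lacking the dispersion term yields a barrier of 82.1 kcal/mol in electronic energy above the minimum at the reactant end of the path at B3LYP/def2-SVP//B3LYP-D3(BJ)/def2-SVP in the gas phase. The third level yields a barrier of 81.3 kcal/mol in electronic energy above the minimum at the reactant end of the path at M06-2X/def2-TZVP//B3LYP-D3(BJ)/def2-SVP in the gas phase.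

The energy difference between the two end points is the second quantity of the step. For it the calculation gives a reaction energy of 54.5 kcal/mol in electronic energy between the minima at the two ends of the path at B3LYP-D3(BJ)/def2-SVP in the gas phase. Next comes a reaction energy of 54.2 kcal/mol in electronic energy between the minima at the two ends of the path at B3LYP/def2-SVP//B3LYP-D3(BJ)/def2-SVP in the gas phase. The third value is a reaction energy of 47.9 kcal/mol in electronic energy between the minima at the two ends of the path at M06-2X/def2-TZVP//B3LYP-D3(BJ)/def2-SVP in the gas phase.

The shifts of the barrier against the level of the geometries remain. As for the dispersion term, at B3LYP-D3(BJ)/def2-SVP, in electronic energy, the D3(BJ) dispersion term moves the barrier, counted from the minimum at the reactant end of the path, by 0.3 kcal/mol, which counts as about the same. As for the third level, set against B3LYP-D3(BJ)/def2-SVP, M06-2X/def2-TZVP//B3LYP-D3(BJ)/def2-SVP moves the barrier, counted from the minimum at the reactant end of the path, by 0.5 kcal/mol, which counts as about the same, both in electronic energy in the gas phase.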